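Student: Which bonds change when this nitrile imine meets this alkene, and how far does its barrier depend on the calculation?

Tutor: Start from the drawing and read off which groups sit on the reacting atoms: `C[N-:5][N+:6]#[C:9]C(F)(F)F.CC(=O)N[CH:2]=[CH2:8]>>CC(=O)N[C@@H:2]1[N:5](C)[N:6]=[C:9](C(F)(F)F)[CH2:8]1`.

As drawn, from left to right, this step is a 1,3-dipolar cycloaddition of a nitrile imine to an alkene.

Take the left-hand molecule, `C[N-:5][N+:6]#[C:9]C(F)(F)F`. Its reacting atoms form the chain N5, N6, C9. N5 carries a methyl group and the formal negative charge. N6 carries the formal positive charge and has no substituent of its own. C9 carries the trifluoromethyl group and is joined to N6 by a triple bond as drawn.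

Now the partner, `CC(=O)N[CH:2]=[CH2:8]`. Its reacting atoms are the two carbons of the double bond C8-C2. C2 bears one hydrogen and the nitrogen of an acetamide group, and that nitrogen holds a hydrogen and the acetyl group. C8 is the methylene end, with two hydrogens.

Next, match the ends of the chain to the ends of the alkene. C9 pairs with C8, and N5 pairs with C2. Two bonds form: C9-C8 and N5-C2. C8-C2 drops to a single bond, and C9-N6, drawn as a triple bond on the left, is a double bond on the right. At the saddle point the reacting atoms form a ring of five atoms.

The product is `CC(=O)N[C@H:2]1[CH2:8][C:9](C(F)(F)F)=[N:6][N:5]1C`, and what is new in it is a ring of five atoms. C2 is now a stereocentre, bearing N5 and the acetamide nitrogen, and the formal charges on N5 and N6 are gone.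

On geometries from B3LYP-D3(BJ)/def2-SVP throughout: electronic energies in the gas phase, with barriers from the complex of the two partners. Counted from the separated molecules this step's barrier at B3LYP-D3(BJ)/def2-SVP is negative, -1.0 kcal/mol: the two first bind to a complex 9.1 kcal/mol below them, and the saddle point still lies below where they started; so the barriers here count from that complex. One caution: in a basis of this size each partner borrows the other's basis functions once the two are close, which lowers the complex and the transition state by a few kcal/mol against the separated molecules (basis-set superposition). This step's barrier is 8.1 kcal/mol at B3LYP-D3(BJ)/def2-SVP and 9.2 kcal/mol at B3LYP-D3(BJ)/def2-TZVP: it moves by +1.1 kcal/mol. In its class, 285 steps computed alike, the same change comes to +0.7 kcal/mol in the median and to between +0.1 kcal/mol and +1.5 kcal/mol in eight of ten: this step lies inside that span. The barrier at B3LYP-D3(BJ)/def2-SVP with the class's median added came within 0.8 kcal/mol of the barrier at B3LYP-D3(BJ)/def2-TZVP in eight of ten or more of these steps: allow for as much on a next step of the class. For this step too the sum came within the allowance: 8.8 kcal/mol, 0.4 kcal/mol from its barrier at B3LYP-D3(BJ)/def2-TZVP; taken as it is, the barrier at B3LYP-D3(BJ)/def2-SVP misses that at B3LYP-D3(BJ)/def2-TZVP by 1.1 kcal/mol; this step is itself among the 285 steps counted.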